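`C[Se@:1](=[O:2])[C:7]1(C(=O)C(F)(F)F)CC[CH2:4]1`

H4-O2 has to be made, and H4-C4 and C7-Se1 have to be broken, in `C[Se@:1](=[O:2])[C:7]1(C(=O)C(F)(F)F)CC[CH2:4]1>>C[Se:1][OH:2].O=C(C(F)(F)F)[C:7]1=[CH:4]CC1`. The step drawn here, read from left to right, is a selenoxide syn elimination.

What does the starting molecule hold at its reacting atoms? Se1 is a stereocentre as drawn, with a methyl group, a double bond to O2 and a single bond to C7. C7 belongs to a four-membered carbon ring and also bears a trifluoroacetyl group. C4, the ring neighbour of C7, is a methylene carbon, and H4 is one of its two hydrogens.

Where does each atom end up? H4 passes from C4 to O2, and Se1 leaves C7. Se1-O2 drops to a single bond, which gives `C[Se:1][OH:2]`, a chain of methyl group, Se1, O2 and H4. C4-C7 rises to a double bond, which gives `O=C([C:7]1=[CH:4]CC1)C(F)(F)F`, a cyclobutene with the trifluoroacetyl group on C7.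

What shape do the reacting atoms take at the saddle point? Se1, O2, H4, C4 and C7 form a ring of five atoms there. The arrangement is s-cis: the oxygen of the non-reacting carbonyl group on C7 lies on the same side of its bond to C7 as the forming double bond C4-C7.

Each barrier stands above the reactant at its lowest located minimum; every structure stays as optimised in the gas phase; a solvent model changes the energy alone; the barriers told here are electronic energies, all at B3LYP-D3(BJ)/def2-SVP.

For this step the calculation gives a barrier of 16.9 kcal/mol in a conductor-like polarizable continuum model of acetonitrile and of 16.7 kcal/mol in the SMD (solvation model based on density) continuum model of acetonitrile; the shift with the change of model is -0.2 kcal/mol.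

With 148 steps of this class counted, the shift of the barrier has -0.4 kcal/mol as its median and -0.7 kcal/mol to -0.1 kcal/mol as the span of eight in ten; this step is not one of the counted; it lies within that span.

With a further step of the class in view, to get the barrier in the SMD model of acetonitrile, take 0.4 kcal/mol off the one in the conductor-like model of acetonitrile; the margin that goes with the estimate is 0.3 kcal/mol, the span's greatest distance from the median; such a margin leaves each model's own error aside; the margin of this class is larger than half of its median shift (0.3 kcal/mol against 0.4 kcal/mol): in eight of ten counted steps the barrier shifts the same way, by -0.7 kcal/mol at one end and -0.1 kcal/mol at the other, so the class gives the direction and not the size.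

Carried out on this step, the rule gives 16.9 kcal/mol less 0.4 kcal/mol, that is 16.5 kcal/mol; computed in the SMD model of acetonitrile, the barrier is 16.7 kcal/mol, a distance of 0.2 kcal/mol, inside the margin; the barrier in the conductor-like model of acetonitrile, left as it is, lies just as far from the value computed in the SMD model of acetonitrile, 0.2 kcal/mol. On the same geometries the more reliable ωB97M-V/def2-TZVP puts this step's gas-phase barrier 9.8 kcal/mol higher than B3LYP-D3(BJ)/def2-SVP does.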